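Start at the morpholine ring of `O=S(=O)(c1cc[c:7]([NH:2][C:5](=[O:1])[c:3]2cccc[cH:6]2)c2ccccc12)N1CCOCC1`, compound P. The ring nitrogen sits on a sulfonyl sulfur, and that sulfur sits on a naphthalene. Walk around the same ring of the naphthalene to the opposite carbon, C7, where N2 hangs off the aromatic system. N2 carries H2 and C5, and C5 carries O1 and, through C3, a phenyl ring. The axis to watch is C5-N2.

Now `Cc1cc(-c2ccc3n[c:10]([NH:13][C:15](=[O:8])[CH2:14][CH3:12])[cH:9]n3n2)cc2c1C(=O)N([C@@H](C)C1CC1)C2`, compound Q, walked from its cyclopropyl end. The cyclopropyl ring hangs on a carbon that also holds a methyl group, and that carbon sits on the lactam nitrogen of an isoindolinone. The benzene ring of the isoindolinone carries another methyl group and bonds to the pyridazine ring of a fused imidazopyridazine. On the imidazole ring of that fused system stands C10, flanked by C9 and a ring nitrogen. C10 holds N13, N13 holds H13 and C15, and C15 holds O8 and an ethyl chain, C14 then C12. The axis here is C15-N13.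

Both drawings share the same core: a carbonyl carbon, an amide nitrogen with its hydrogen, and an aromatic carbon on that nitrogen. They differ on both flanks. The carbonyl carries a phenyl ring in compound P and an ethyl chain in compound Q, and the aromatic carbon belongs to an all-carbon naphthalene in compound P and to a nitrogen-bearing ring in compound Q.

The step, each time, is a rotation around the bond from carbon to nitrogen of an N-aryl amide. I take compound P first, then compound Q, with the same points each time. The origin of the energies and coordinates is a neural network potential named OrbMol v2. Geometry comes first for each, then energies.

The side of O1 of compound P is held by C7 in the form it leaves and by H2 in the form it reaches. The torsion angle O1-C5-N2-H2 of compound P moves from about 170° through 76° at the saddle to about 5°. In the form it leaves the torsion O1-C5-N2-C7 of compound P is about -5°, at the transition state -61°, in the form it reaches about -155°. At the saddle point both groups on N2 of compound P lean toward O1, one on each face of the carbonyl plane. Now the bond under the turn. C5-N2 of compound P is 1.38 Å in the form it leaves, 1.45 Å at the saddle point and 1.38 Å in the form it reaches. The angle sum at N2 of compound P is 360° in the form it leaves, about 345° at the saddle and 357° in the form it reaches. At the transition state C5-O1 of compound P comes to 1.20 Å; it is 1.21 Å in the form it leaves and 1.21 Å in the form it reaches. Then look away from the amide. The group joined through N2-C7 of compound P turns as well. A turn about C5-C3 of compound P comes with the motion. The departure from flat about C5-C3 of compound P moves from about 25° through about 5° in the transition structure to about 35°. Gas-phase electronic energy is meant, measured from the first minimum. The energy entry opens with a 12.2 kcal/mol barrier for compound P. A single starting conformer stands behind each barrier. My page also holds a barrier of 10.5 kcal/mol for the way back of compound P. The second minimum of compound P sits 1.7 kcal/mol above the first.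

Compound Q gets the same walk. C10 and H13 of compound Q trade places: C10 is on the side of O8 in the form it leaves, H13 in the form it reaches. The torsion O8-C15-N13-H13 of compound Q goes from about 180° in the form it leaves to 67° in the transition state and to about 5° in the form it reaches. The dihedral angle O8-C15-N13-C10 of compound Q reads -62° in the transition structure, against about 0° in the form it leaves and about 175° in the form it reaches. At the transition state C10 and H13 of compound Q straddle the carbonyl plane and lean toward O8. C15-N13 of compound Q reads 1.45 Å at the saddle point, against 1.37 Å in the form it leaves and 1.38 Å in the form it reaches. In the form it leaves the total of the bond angles around N13 of compound Q is 360°, at the saddle point about 340°, in the form it reaches 360°. Outward from the amide, both neighbours join in. A turn about C14-C15 of compound Q comes with the motion. The torsion C12-C14-C15-O8 of compound Q is about -35° in the form it leaves, 0° at the saddle and about 90° in the form it reaches. The tilt about N13-C10, counted from flat, of compound Q moves from about 0° through about 30° in the transition state to about 20°. Its energy entry reads a 17.8 kcal/mol barrier for compound Q and 12.9 kcal/mol for the reverse step of compound Q. Counted from the start, the final form of compound Q is 4.9 kcal/mol higher.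

A note on where the energies come from. OrbMol v2 aims to copy ωB97M-V/def2-TZVPD. A note on coverage too. Each molecule has one computed transition state here, and others may exist. Keep both drawings in view for the last entries. These molecules differ in more than the groups next to the axis. Now set the pair side by side. From compound P to compound Q the barrier goes up by 5.6 kcal/mol.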